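In `N#C[C:3](=[CH2:1])[CH-:8][N+:2]#[C:7]c1cccc([N+](=O)[O-])c1>>N#C[C:3]1=[CH:8][N:2]=[C:7](c2cccc([N+](=O)[O-])c2)[CH2:1]1` the one bond to be made is C7-C1, and no drawn bond breaks. C3-C1 drops to a single bond, C8-C3 rises to a double bond, and C7-N2 goes from triple to double as drawn. The cyano group stands on C3 and the nitrophenyl ring on C7. C7 is joined to C1, so a five-membered ring closes through C3, C8 and N2. The reactant as drawn carries a negative formal charge on C8 and a positive one on N2; the product as drawn carries neither. As drawn, from left to right, this step is a 1,5-electrocyclisation of a C-vinyl nitrile ylide. The saddle point and the minima on both sides were optimised at B3LYP-D3(BJ)/def2-SVP in the gas phase; every other level named here is a single point on those geometries. How high is the barrier to this ring closure? How far does that number differ from level to level, and what does each level give for the reaction energy?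

Unless something else is named, barriers are counted from the reactant at its lowest located minimum and given in electronic energy, in the gas phase, at B3LYP-D3(BJ)/def2-SVP. The calculation gives the ring closure a barrier of 12.4 kcal/mol in electronic energy above the reactant at its lowest located minimum at B3LYP-D3(BJ)/def2-SVP in the gas phase. For the whole step it finds a -45.8 kcal/mol reaction energy in electronic energy between the reactant and the product, each at its lowest located minimum at B3LYP-D3(BJ)/def2-SVP in the gas phase.

The dispersion term is the next thing to take away. The saddle point then stands at a barrier of 13.5 kcal/mol in electronic energy above the reactant at its lowest located minimum at B3LYP/def2-SVP//B3LYP-D3(BJ)/def2-SVP in the gas phase. The whole step comes to a -44.9 kcal/mol reaction energy in electronic energy between the reactant and the product, each at its lowest located minimum at B3LYP/def2-SVP//B3LYP-D3(BJ)/def2-SVP in the gas phase. At B3LYP-D3(BJ)/def2-SVP, in electronic energy, the D3(BJ) dispersion term lowers the barrier, counted from the reactant at its lowest located minimum, by 1.1 kcal/mol.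

Another functional on the same basis set comes next. Here the ring closure has a barrier of 11.5 kcal/mol in electronic energy above the reactant at its lowest located minimum at ωB97X-D/def2-SVP//B3LYP-D3(BJ)/def2-SVP in the gas phase. The whole step comes out with a -53.8 kcal/mol reaction energy in electronic energy between the reactant and the product, each at its lowest located minimum at ωB97X-D/def2-SVP//B3LYP-D3(BJ)/def2-SVP in the gas phase. Set against B3LYP-D3(BJ)/def2-SVP, ωB97X-D/def2-SVP//B3LYP-D3(BJ)/def2-SVP moves the barrier, counted from the reactant at its lowest located minimum, by 0.9 kcal/mol: the two values count as about the same; both barriers are in electronic energy in the gas phase.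

Then the basis set changes while that functional stays. The saddle point now stands at a barrier of 10.7 kcal/mol in electronic energy above the reactant at its lowest located minimum at ωB97X-D/def2-TZVP//B3LYP-D3(BJ)/def2-SVP in the gas phase. For the whole step the calculation has a -52.7 kcal/mol reaction energy in electronic energy between the reactant and the product, each at its lowest located minimum at ωB97X-D/def2-TZVP//B3LYP-D3(BJ)/def2-SVP in the gas phase. Set against B3LYP-D3(BJ)/def2-SVP, ωB97X-D/def2-TZVP//B3LYP-D3(BJ)/def2-SVP lowers the barrier, counted from the reactant at its lowest located minimum, by 1.7 kcal/mol; both barriers are in electronic energy in the gas phase.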